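Two molecules go in: the diene `C/[CH:2]=[CH:8]/[CH:3]=[CH2:9]` and the aldehyde `N#Cc1cccc([CH:6]=[O:7])c1`. They can join in four ways, and every way ends in a six-membered ring with one oxygen in it, closed by two new bonds.

The opening choice is how the ends pair up. The diene has two ends: C2, which carries the methyl group, and C9, a methylene end. The aldehyde offers its carbon C6 and its oxygen O7. On the ortho paths, as in `C/[CH:2]=[CH:8]/[CH:3]=[CH2:9].N#Cc1cccc([CH:6]=[O:7])c1>>C[C@@H:2]1[CH:8]=[CH:3][CH2:9][O:7][C@@H:6]1c1cccc(C#N)c1`, C2-C6 forms and C9-O7 forms. The carbon bearing the methyl group and the carbon bearing the aryl ring end up as neighbours in the new ring. On the meta paths, as in `C/[CH:2]=[CH:8]/[CH:3]=[CH2:9].N#Cc1cccc([CH:6]=[O:7])c1>>C[C@@H:2]1[CH:8]=[CH:3][CH2:9][C@@H:6](c2cccc(C#N)c2)[O:7]1`, the pairing is crossed: C9-C6 forms and C2-O7 forms. The ring oxygen then stands between those same two carbons.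

Whichever pairing is taken, the rest of the bookkeeping is alike. C2-C8 drops to a single bond. C3-C9 drops to a single bond. C8-C3 rises to a double bond, and C6-O7 drops to a single bond.

The second choice touches none of these bonds. Each pairing goes by two names, endo and exo, and the two products of a pairing differ at C6 alone. The ortho pairing gives `C[C@@H]1C=CCO[C@@H]1c1cccc(C#N)c1` by the endo path and `C[C@@H]1C=CCO[C@H]1c1cccc(C#N)c1` by the exo path. The meta pairing gives `C[C@@H]1C=CC[C@H](c2cccc(C#N)c2)O1` by the endo path and `C[C@@H]1C=CC[C@@H](c2cccc(C#N)c2)O1` by the exo path.

Four questions stand open. How far have the two new bonds come at each transition state? How high is each barrier above the two separate molecules? How far apart do the endo and exo paths of one pairing lie? And does the energy of the finished products go along with the barrier?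

At every transition state the reacting atoms form a ring of six atoms, endo on two paths and exo on the other two. Here, by bond order is meant the Wiberg bond order in the IAO basis, at B3LYP-D3(BJ)/def2-SVP.

Begin with the ortho pairing. The optimised structure has 2.12 Å for C2-C6 and 1.92 Å for C9-O7 at the transition state of the endo ortho path. C2-C6 has made 44% of its change in bond order, and C9-O7 has made 46% of its change in bond order. The exo partner shows 2.17 Å for C2-C6 and 1.91 Å for C9-O7 at the transition state of the exo ortho path. C2-C6 has made 42% of its change in bond order, and C9-O7 has made 45% of its change in bond order.

Now the crossed pairing, where the carbon-carbon bond runs to the methylene end and the carbon-oxygen bond to the carbon with the methyl group. In the calculation the exo structure has 2.08 Å for C9-C6 and 2.00 Å for C2-O7 at the transition state of the exo meta path. C9-C6 has made 47% of its change in bond order, and C2-O7 has made 38% of its change in bond order. Its endo partner shows 2.05 Å for C9-C6 and 2.01 Å for C2-O7 at the transition state of the endo meta path. C9-C6 has made 48% of its change in bond order, and C2-O7 has made 39% of its change in bond order.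

Now for the heights. What follows is electronic energy at ωB97M-V/def2-TZVP on geometries from B3LYP-D3(BJ)/def2-SVP in the gas phase, with each barrier counted from the separated molecules, wherever nothing else is named. In rising order of the barrier in electronic energy above the separated molecules at ωB97M-V/def2-TZVP//B3LYP-D3(BJ)/def2-SVP in the gas phase: the endo meta path, 20.5 kcal/mol; the exo meta path, 22.6 kcal/mol; the endo ortho path, 24.1 kcal/mol; the exo ortho path, 26.7 kcal/mol.

Inside the meta pairing, the barrier in electronic energy above the separated molecules at ωB97M-V/def2-TZVP//B3LYP-D3(BJ)/def2-SVP in the gas phase of the endo meta path lies 2.1 kcal/mol below that of the exo meta path. The endo meta path is favoured over the exo meta path, of the paths computed. Across the two pairings, with endo on both sides, the barrier in electronic energy above the separated molecules at ωB97M-V/def2-TZVP//B3LYP-D3(BJ)/def2-SVP in the gas phase of the endo ortho path lies 3.6 kcal/mol above that of the endo meta path. The four paths span a range of 6.2 kcal/mol between the lowest and the highest value of the barrier in electronic energy above the separated molecules at ωB97M-V/def2-TZVP//B3LYP-D3(BJ)/def2-SVP in the gas phase in the series.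

Where on the way from reactants to product do these saddle points stand? The transition state is central in all four paths. And how do the two new bonds of the ortho pairing stand against each other? At the transition state of the endo ortho path, C9-O7 and C2-C6 are about equally far along. C9-O7 and C2-C6 are about equally far along at the transition state of the exo ortho path.

The finished products come next. For the ortho pairing the calculation has a reaction energy on the endo ortho path of -24.4 kcal/mol in electronic energy between the separate, relaxed molecules of the two sides at ωB97M-V/def2-TZVP//B3LYP-D3(BJ)/def2-SVP in the gas phase. Beside it stands a reaction energy on the exo ortho path of -24.5 kcal/mol in electronic energy between the separate, relaxed molecules of the two sides at ωB97M-V/def2-TZVP//B3LYP-D3(BJ)/def2-SVP in the gas phase. The meta pairing comes to a reaction energy on the exo meta path of -25.9 kcal/mol in electronic energy between the separate, relaxed molecules of the two sides at ωB97M-V/def2-TZVP//B3LYP-D3(BJ)/def2-SVP in the gas phase. Its partner has a reaction energy on the endo meta path of -26.9 kcal/mol in electronic energy between the separate, relaxed molecules of the two sides at ωB97M-V/def2-TZVP//B3LYP-D3(BJ)/def2-SVP in the gas phase.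

Does the reaction energy go along with the barrier here?

Among the four paths, in every pair that differs in both, the lower barrier in electronic energy above the separated molecules at ωB97M-V/def2-TZVP//B3LYP-D3(BJ)/def2-SVP in the gas phase goes with the lower reaction energy between the separate, relaxed molecules of the two sides; in two further pairs the barrier differs though the reaction energy does not.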